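What did the forecaster have in front of it? It had what you have now: the structures, the bonds that change, the level, the medium and the question. The calculated values stayed hidden from it. Here is the step as drawn: `C[C:3]#[N+:4][N-:2]c1ccccc1.NC(=O)[CH:7]=[CH2:9]>>C[C:3]1=[N:4][N:2](c2ccccc2)[CH2:9][C@H:7]1C(N)=O`. As drawn, from left to right, this step is a 1,3-dipolar cycloaddition of a nitrile imine to an alkene. Meet the two molecules: partner A is `C[C:3]#[N+:4][N-:2]c1ccccc1`, which bears N2, C3 and N4, and partner B is `[CH2:9]=[CH:7]C(N)=O`, which bears C7 and C9.

Read the drawing with me. C3 carries a methyl group, N2 carries a phenyl ring, and C7 carries the amide group. C9 is the terminal carbon of the alkene. Two bonds form, C3-C7 and N2-C9. C7-C9 drops to a single bond. C3-N4 is drawn triple on the left and double on the right. The product as drawn holds a five-membered ring.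

How high should the climb be? The forecaster pictured a start from the complex of the two partners. It reasoned that the s-trans carbonyl on C7 would offer less stabilization than the other conformer. The forecaster thought that C9 should be the site for nucleophilic attack. It judged that joining C3 to C7 would be a mismatch and would add a little more. The forecaster inferred its barrier from those two costs.

And the forming bonds? The forecaster assumed that the phenyl ring on N2 would dampen that end of the dipole. It expected the strongest orbital interaction to involve C3, so it expected C3-C7 to be the shorter forming bond and N2-C9 the longer one.

Where should the transition state sit? The forecaster reasoned that two strong bonds would form while only pi bonds would be lost. It expected a strongly exothermic step, and it concluded that the transition state should come early.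

Now turn to the calculation. Energies are given in electronic energy at ωB97M-V/def2-TZVP//B3LYP-D3(BJ)/def2-SVP in the gas phase and a barrier is counted from the complex of the two partners, unless something else is named. For this step the calculation gives a barrier of 9.0 kcal/mol in electronic energy above the complex of the two partners at ωB97M-V/def2-TZVP//B3LYP-D3(BJ)/def2-SVP in the gas phase. The blind forecast of 14.0 kcal/mol for the barrier in electronic energy above the complex of the two partners at ωB97M-V/def2-TZVP//B3LYP-D3(BJ)/def2-SVP in the gas phase lies 5.0 kcal/mol over the calculated value.

Go next to the geometry of the saddle point. The optimised structure has C3-C7 measuring 2.31 Å at the transition state. The forecast of 2.20 Å for C3-C7 is 0.11 Å shorter than the calculated value and counts as a hit. Its partner bond in the ring appears as N2-C9 measuring 2.36 Å. The forecast of 2.48 Å for N2-C9 is 0.12 Å longer than the calculated value and counts as a hit. For scale, you can set beside these C3-C7 measuring 1.53 Å at the product end of the path and N2-C9 measuring 1.47 Å.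

What about the electrons? Bond orders are Wiberg bond orders in the IAO basis and charges are IAO charges, at B3LYP-D3(BJ)/def2-SVP. At the saddle point you find C3-C7 with a bond order of 0.23 at the transition state and N2-C9 with a bond order of 0.23. The bonds already present in the partners appear as C3-N4 with a bond order of 2.16 and C7-C9 with a bond order of 1.64. Between the two molecules, partner A has given up 0.08 e of charge at the transition state, and partner B has taken up 0.08 e of charge at the transition state.

How far have the new bonds come? C3-C7 has made 23% of its change in bond order at the transition state, and N2-C9 has made 24% of its change in bond order. At the transition state, N2-C9 and C3-C7 are about equally far along, with a synchronicity of 0.99 at the transition state. Along the way, the path has a single stage. On average the two forming bonds stand at 24% of their change in bond order at the transition state. That brings you to the position of the saddle point on the path: the blind forecast that the transition state would be early holds: the transition state is early.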